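`C[C@@:1]1([CH:3]=O)C[C@H:8]1N`

Four atoms carry the whole change in this step: C1, C3, C8 and H8, which at the saddle point close into a ring of four reacting atoms. The starting compound `C[C@@:1]1([CH:3]=O)C[C@H:8]1N` is a cyclopropane. C1 bears a methyl group and the formyl carbon C3, and the neighbouring ring carbon C8 bears an amino group and the hydrogen H8. With labels the step reads `C[C@@:1]1([CH:3]=O)C[C@H:8]1N>>C[C:1]1=[C:8](N)C1.O=[CH2:3]`. The bond C8-H8 breaks and the bond C1-C3 breaks. The same hydrogen is taken up by the formyl carbon, where C3-H8 forms. The bond C1-C8 rises to a double bond. What leaves is formaldehyde, `C=O`, and what remains is the cyclopropene `CC1=C(N)C1`, still a ring of three carbons as drawn, with the methyl and the amino group on the two ends of its double bond.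

The saddle point and the minima on both sides of it were optimised at B3LYP-D3(BJ)/def2-SVP; every other level discussed below is a single point on those structures. Two questions are open for this case. How high is the barrier for expelling formaldehyde through this ring of reacting atoms? And by how much does that number move when the same structures are evaluated at another level?

A convention comes before any energy: energies are given in electronic energy at B3LYP-D3(BJ)/def2-SVP in the gas phase, unless something else is named, and a barrier is counted from the minimum at the reactant end of the path. At the geometry's own level the calculation finds a barrier in electronic energy above the minimum at the reactant end of the path at B3LYP-D3(BJ)/def2-SVP in the gas phase that comes to 73.7 kcal/mol. Leaving the structures untouched, the next evaluation yields a barrier in electronic energy above the minimum at the reactant end of the path at B3LYP/def2-SVP//B3LYP-D3(BJ)/def2-SVP in the gas phase that comes to 73.5 kcal/mol. The third evaluation has a barrier in electronic energy above the minimum at the reactant end of the path at M06-2X/def2-TZVP//B3LYP-D3(BJ)/def2-SVP in the gas phase that comes to 78.2 kcal/mol.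

The energy of the products relative to the starting compound is a separate matter. For the geometry's own level the computed value is a reaction energy of 45.5 kcal/mol in electronic energy between the minima at the two ends of the path at B3LYP-D3(BJ)/def2-SVP in the gas phase. The second level in the series returns a reaction energy of 44.7 kcal/mol in electronic energy between the minima at the two ends of the path at B3LYP/def2-SVP//B3LYP-D3(BJ)/def2-SVP in the gas phase. From the third comes a reaction energy of 46.3 kcal/mol in electronic energy between the minima at the two ends of the path at M06-2X/def2-TZVP//B3LYP-D3(BJ)/def2-SVP in the gas phase.

There remain the shifts of the barrier, taken in the same order of levels. Set against B3LYP-D3(BJ)/def2-SVP, B3LYP/def2-SVP//B3LYP-D3(BJ)/def2-SVP moves the barrier, counted from the minimum at the reactant end of the path, by 0.1 kcal/mol, which counts as about the same, both in electronic energy in the gas phase. Set against B3LYP-D3(BJ)/def2-SVP, M06-2X/def2-TZVP//B3LYP-D3(BJ)/def2-SVP raises the barrier, counted from the minimum at the reactant end of the path, by 4.6 kcal/mol, both in electronic energy in the gas phase.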